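Four bonds to hydrogen change in `C[N:9]=[CH2:3].C[CH2:2][CH2:1]N>>C/[CH:2]=[CH:1]\N.C[NH:9][CH3:3]`. As drawn, a propylamine and an imine with a methylene end and a methyl group on nitrogen become an enamine and dimethylamine: H2-C2 and H1-C1 break, while C3-H2 and N9-H1 form. Partner A is `C[CH2:2][CH2:1]N`, which bears C1, C2, H1 and H2, and partner B is `[CH2:3]=[N:9]C`, which bears C3 and N9. In the computed path, where the path begins and where it ends, the molecules lie side by side in one complex.

The IAO charges on the named atoms, at B3LYP-D3(BJ)/def2-SVP, in e, each at the reactant end of the path, at the transition state and at the product end: H2 0.12, 0.11, 0.08; C2 -0.22, -0.19, -0.21; C1 -0.12, -0.14, -0.04; H1 0.14, 0.19, 0.23; N9 -0.24, -0.30, -0.40; C3 -0.11, -0.22, -0.26. C3 is the methylene carbon of the imine, double-bonded to nitrogen in the drawing, and on the way to the transition state C3 has become more negative by 0.11 e: the largest such shift among the named atoms.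

The Wiberg bond orders (IAO basis, at B3LYP-D3(BJ)/def2-SVP) of the bonds that change, again at the reactant end of the path, the transition state and the product end: C3-H2 0.00, 0.38, 0.94; N9-H1 0.01, 0.56, 0.87; H2-C2 0.95, 0.56, 0.00; H1-C1 0.93, 0.36, 0.00; C1-C2 1.01, 1.25, 1.82; C3-N9 1.99, 1.36, 1.04. N9 is the imine nitrogen, which bears the methyl group, and C3 is its doubly bonded neighbour; at the transition state N9-H1, which forms, has gone through 64% of its change in bond order, the most among the bonds that form or break, and C3-H2, which forms, through 40%, the least. A synchronicity of 1 would mean that the bonds that form or break (C3-H2, N9-H1, H2-C2 and H1-C1) have all gone through the same share of their change in bond order at the transition state; it is 0.86, and the bonds that only change their order are not counted in it. The reacting atoms form a ring of six atoms at the transition state, in which the two adjacent carbon atoms of partner A each face one end of the double bond of partner B. For the two partners taken singly, to reach its shape at the transition state partner A needs 51.7 kcal/mol of electronic energy and partner B 12.7 kcal/mol at B3LYP-D3(BJ)/def2-SVP in the gas phase: the larger part of the distortion is partner A's. Between the amine carbon chain and the imine the calculation finds an electronic interaction energy of -24.7 kcal/mol between the two distorted partners at the transition state at B3LYP-D3(BJ)/def2-SVP in the gas phase. Reactant end of the path, transition state, product end: in that order, the sum of the Wiberg orders of the changing bonds that end at one atom: C3 (C3-H2 and C3-N9): 1.99, 1.74, 1.98, the transition state's the lowest of the three. For the double hydrogen transfer from the propyl chain to the imine, the computed result is a 51.2 kcal/mol barrier in electronic energy above the separated molecules at ωB97M-V/def2-TZVP//B3LYP-D3(BJ)/def2-SVP in the gas phase.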